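Looking at `C=NC(C)CC`, the forecaster thought of a hydrogen handed across a small ring. Let us put the atoms on the board: `C[CH2:4][CH:9](C)[N:1]=[CH2:3]>>C[CH:9]=[N+:1]=[CH-:3].C[CH3:4]`. H3 sits on the imine carbon C3, N1 joins C3 to C9, and C9 carries the methylene carbon C4. In the products the former H3 is on C4, so ethane `C[CH3:4]` leaves and `[CH-:3]=[N+:1]=[CH:9]C` remains. C4-H3 forms, C3-H3 breaks, C9-C4 breaks. The reacting atoms C3, N1, C9, C4 and H3 make a ring of five atoms.

How did the reasoning go from there? The forecaster reasoned that a ring of five would be tighter than a ring of six for such a transfer. It reasoned that H3 would have to travel between two carbons that the skeleton does not bring close. The forecaster judged the remaining fragment to be costly, since the negative charge on C3 would have only a methyl group on C9 for support. The forecaster concluded that the step should be strongly uphill, and that the barrier should lie above the reaction energy. The forecaster inferred that such an uphill step should have a late transition state. H3 was therefore expected to sit closer to C4 than to C3 at the saddle point.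

Now we turn to what the calculation gives, and we begin with geometry. In the starting imine we have a C3-H3 distance of 1.11 Å at the reactant end of the path and a C9-C4 distance of 1.54 Å. At the saddle point the calculation gives 1.41 Å for C4-H3 and 1.39 Å for C3-H3 and 2.47 Å for C9-C4 at the transition state. On the two bonds to the moving hydrogen, C4-H3 at the transition state, 1.41 Å, and C3-H3, 1.39 Å, are about the same.

Distances are one view, and bond orders are another. A word on definitions: charges are IAO charges and bond orders are Wiberg bond orders in the IAO basis, at B3LYP-D3(BJ)/def2-SVP. For the hydrogen in flight the calculation gives a bond order of 0.47 for C4-H3 at the transition state and a bond order of 0.49 for C3-H3. By this count, at the transition state, C4-H3 and C3-H3 are about equally far along. For the carbon-carbon bond we find that C9-C4 has made 66% of its change in bond order at the transition state. Over the whole set, the three forming and breaking bonds have made 54% of their change in bond order on average. The calculation also gives a bond order of 1.37 for C9-N1. What about the departing carbon? Its charge goes from -0.25 e on C4 at the reactant end of the path to -0.41 e on C4 at the transition state. As for the course of the path, the path has a single stage.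

Then the energies, and here we fix our convention: energies are given in electronic energy at ωB97M-V/def2-TZVP//B3LYP-D3(BJ)/def2-SVP in the gas phase, unless something else is named, and a barrier is counted from the minimum at the reactant end of the path. The calculation gives a reaction energy of 44.6 kcal/mol in electronic energy between the minima at the two ends of the path at ωB97M-V/def2-TZVP//B3LYP-D3(BJ)/def2-SVP in the gas phase. For the climb itself it gives a barrier of 86.3 kcal/mol in electronic energy above the minimum at the reactant end of the path at ωB97M-V/def2-TZVP//B3LYP-D3(BJ)/def2-SVP in the gas phase.

We can now go through the items one by one. On the height: the blind forecast of 78.0 kcal/mol for the barrier in electronic energy above the minimum at the reactant end of the path at ωB97M-V/def2-TZVP//B3LYP-D3(BJ)/def2-SVP in the gas phase came out 8.3 kcal/mol too low. On the forming bond to hydrogen: the blind forecast of 1.30 Å for C4-H3 at the transition state came out 0.11 Å too short, which counts as a hit. On the breaking bond to hydrogen: the forecast of 1.45 Å for C3-H3 came out 0.06 Å too long, which counts as a hit. On the position of the saddle point: the blind forecast that the transition state would be late does not hold: the saddle point is central.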